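`C=CC[N+:2](=[CH2:9])[O-:7].C[C:1]([N+](=O)[O-])=[CH2:8]>>C=CC[N:2]1[CH2:9][C@@:1](C)([N+](=O)[O-])[CH2:8][O:7]1`

`CC[N+:2](=[CH2:9])[O-:7].C[C:1]([N+](=O)[O-])=[CH2:8]>>CC[N:2]1[CH2:9][C@:1](C)([N+](=O)[O-])[CH2:8][O:7]1`

One class holds both reactions shown: taken from left to right as drawn, either one is a 1,3-dipolar cycloaddition of a nitrone to an alkene.

In the allyl member and the ethyl member alike, the alkene on the left-hand side is the same molecule: C8 is its methylene end, and C1 carries a methyl group and a nitro group. Beside it stands the nitrone, in which N2 holds a methylene carbon, C9, by a double bond and an oxygen, O7, by a single bond; N2 is drawn with a positive charge and O7 with a negative one. On the right-hand side of each reaction stands one molecule, a saturated five-membered ring that runs N2, C9, C1, C8, O7 and back to N2. Two bonds are new there: C9-C1 and O7-C8. The double bond C9-N2 drops to a single bond, and the double bond C1-C8 drops to a single bond as well. The formal charges on N2 and O7 are gone. The one group that is changed is the third substituent on N2: an allyl group in the allyl member, an ethyl group in the ethyl member. It sits directly on N2, an atom whose bonds change, on both sides of each reaction.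

Which member has the lower, that is the more negative, reaction energy is said only for differences above 1.0 kcal/mol; neither kind of energy has structures of its own: structures and harmonic frequencies are those of B3LYP-D3(BJ)/def2-SVP; right-hand side less left-hand side, taken between the separate, relaxed molecules of the two sides: that is either member's reaction energy; the reaction energies compared come from the single level B3LYP-D3(BJ)/def2-SVP, for the gas phase; free energy is meant at 298.15 K, with each molecule as an ideal gas at 1 atm; both reactions join two molecules into one; the entropy lost with the free motion of two molecules enters only the free energy, with a plus sign. In electronic energy the allyl member shows a reaction energy of -31.7 kcal/mol, the ethyl member one of -29.5 kcal/mol; the allyl member's reaction energy is the lower of the two, by 2.2 kcal/mol. The allyl member has a reaction energy of -13.6 kcal/mol in free energy, the ethyl member one of -12.0 kcal/mol; the two differ by 1.6 kcal/mol, with the allyl member the lower. The ethyl member's reaction energy less the allyl member's equals the energy of an exchange on paper, in which the ethyl member's reaction runs forwards and the allyl member's backwards. As the kind of energy changes, the allyl member's reaction energy shifts by +18.1 kcal/mol, the ethyl member's by +17.5 kcal/mol; that takes the difference from +2.2 kcal/mol to +1.6 kcal/mol: a change of 0.6 kcal/mol. The count for this class covers 542 pairs built from 654 reactions: by size, reaction energies shift by 17.4 kcal/mol in the median and differences change by 0.5 kcal/mol; eight in ten differences change by no more than 1.0 kcal/mol; a lower member is named in electronic energy in 389 pairs; in free energy that member stays lower in 361, gives way in none, and the call is too close in 28; the pairs counted for the class include this pair. On a further pair from this class, the difference in free energy can be put equal to the one in electronic energy, a rule that is off by 1.0 kcal/mol or less eight times out of ten; the ranking is kept in 361 of 389 ranked pairs; for a single reaction energy the median shift is 17.4 kcal/mol: at least twice a difference's 0.5 kcal/mol; the 1.0 kcal/mol reflects how the differences scatter, not how accurate the harmonic treatment is. Carried over unchanged, this pair's difference would be off by 0.6 kcal/mol, within the 1.0 kcal/mol allowed; the ranking is the same both times: the allyl member lies lower in electronic energy and in free energy.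

How often such an estimate holds was counted on some computed cases of the class; for further cases it may hold less often.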